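I start with the ring of atoms in which the bonds change, and the reaction as drawn gives me all of them: `CC(=O)O/[CH:8]=[CH:4]\[O:6][CH2:3]/[CH:9]=[CH:7]/C>>CC(=O)O[C@@H:8]([C@@H:7](C)[CH:9]=[CH2:3])[CH:4]=[O:6]`.

Walk along the starting material from the acetate end. The acetoxy group stands on C8, and C8 is double-bonded to C4. C4 carries the ether oxygen O6, O6 is joined to the methylene carbon C3, C3 is joined to C9, and C9 is double-bonded to C7, which carries a methyl group. As drawn, the acetoxy group and O6 stand cis across the C8-C4 double bond, and C3 and the methyl group stand trans across the C9-C7 double bond. That gives a row of six atoms from C8 to C7, with a double bond at each end and the single O6-C3 link in the middle.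

Now join the two ends of that row. At the saddle point the reacting atoms C8, C4, O6, C3, C9 and C7 form a ring of six atoms, and its shape is a chair.

Push the arrows round. C8-C7 forms, the one new carbon-carbon bond. O6-C3 breaks, the one bond lost. C4-O6 rises to a double bond, so C4 becomes an aldehyde carbon. C3-C9 rises to a double bond, which leaves C3 as the methylene end of a vinyl group. C8-C4 drops to a single bond, and C9-C7 drops to a single bond.

The product is an open chain again. C8 holds the acetoxy group, the aldehyde carbon C4, a hydrogen and C7. C7 holds the methyl group, the vinyl group, a hydrogen and C8. Both are stereocentres as drawn, two neighbours made in the same step, and that is what a synthetic chemist wants from this reaction.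

How high is the barrier for this shift?

No structure was relaxed in a solvent: each number there rests on single points at the gas-phase geometries and is set against the gas phase; energies are electronic, at B3LYP-D3(BJ)/def2-SVP, the barrier counted from the minimum at the reactant end of the path; 0.5 kcal/mol or less counts as about the same.

The calculation gives this step a barrier of 23.0 kcal/mol in the gas phase.

In acetonitrile the conductor-like model lowers the barrier by 1.7 kcal/mol and SMD lowers it by 1.3 kcal/mol.

In toluene the conductor-like model lowers the barrier by 0.9 kcal/mol and SMD lowers it by 0.7 kcal/mol.

Acetonitrile leaves the barrier 0.8 kcal/mol below where toluene leaves it, both in the conductor-like model.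

The charges are IAO charges.

The labelled atoms are C8, C4, O6, C3, C9 and C7 as drawn, and at them C8-C7 forms, O6-C3 breaks, C4-O6 rises to a double bond, C3-C9 rises to a double bond, C8-C4 drops to a single bond and C9-C7 drops to a single bond.

The labelled atoms bear 0.20 e more charge, whatever its sign, at the transition state than at the reactant end of the path.

In every 100 steps computed alike whose labelled atoms bear over 0.10 e more charge, signs aside, at the transition state, acetonitrile in the conductor-like model lowers the barrier in 64, raises it in 15 and leaves it about the same in 21: this step belongs to the 64 with the lower barrier; in SMD acetonitrile lowers this step's barrier.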